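Look first at what you are given, with the reacting atoms numbered: `CC[c:8]1o[cH:4][cH:7][cH:1]1` and `Clc1ccccc1[CH:3]=[O:5]`. What sits where? In the five-membered ring the oxygen is bonded to C8 and to C4, the two ring carbons that take up new bonds. C8 carries the ethyl group, and C4 carries a hydrogen. The other two ring carbons, C7 and C1, carry hydrogens too, with C4 joined to C7, C7 to C1, and C1 to C8. In the second molecule, C3 carries a hydrogen, the benzene ring and a double bond to O5, and the chlorine stands on the ring carbon next to the one bonded to C3.

Which ends meet? There are two ways to join them. In the meta pairing, drawn for the endo meta case as `CC[c:8]1o[cH:4][cH:7][cH:1]1.Clc1ccccc1[CH:3]=[O:5]>>CC[C@@:8]12O[C@@H:4]([CH:7]=[CH:1]1)[C@@H:3](c1ccccc1Cl)[O:5]2`, C4-C3 forms and C8-O5 forms. In the ortho pairing, drawn for the exo ortho case as `CC[c:8]1o[cH:4][cH:7][cH:1]1.Clc1ccccc1[CH:3]=[O:5]>>CC[C@:8]12O[C@H:4]([CH:7]=[CH:1]1)[O:5][C@H:3]2c1ccccc1Cl`, C8-C3 forms and C4-O5 forms. Each pairing then goes by two names, endo and exo, and that gives you four products to keep apart: endo meta `CC[C@:8]12[CH:1]=[CH:7][C@H:4](O1)[C@@H:3](c1ccccc1Cl)[O:5]2`, exo ortho `CC[C@:8]12[CH:1]=[CH:7][C@H:4]([O:5][C@H:3]1c1ccccc1Cl)O2`, exo meta `CC[C@:8]12[CH:1]=[CH:7][C@H:4](O1)[C@H:3](c1ccccc1Cl)[O:5]2` and endo ortho `CC[C@:8]12[CH:1]=[CH:7][C@H:4]([O:5][C@@H:3]1c1ccccc1Cl)O2`. On all four paths, C3-O5 drops to a single bond, C4-C7 and C1-C8 each drop to a single bond, and C7-C1 rises to a double bond. At the transition state the reacting atoms form a ring of six atoms on every path.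

Before you ask how far any bond has come, fix the yardstick: bond orders are Wiberg bond orders in the IAO basis, at B3LYP-D3(BJ)/def2-SVP. Now you have three questions. How far have the new bonds come at each transition state? How high is each barrier? And what sets the transition states apart?

Take the endo meta path. The saddle point shows C4-C3 at 1.88 Å and C8-O5 at 1.97 Å at the transition state of the endo meta path, and on average the two forming bonds stand at 53% of their change in bond order. Turn to the exo ortho path and its ortho pair of bonds: the optimised structure has C8-C3 at 1.97 Å and C4-O5 at 1.87 Å at the transition state of the exo ortho path, and on average the two forming bonds stand at 55% of their change in bond order. The exo meta path makes the meta pair again, with C4-C3 at 1.88 Å and C8-O5 at 1.98 Å at the transition state of the exo meta path, and on average the two forming bonds stand at 53% of their change in bond order. The endo ortho path makes the ortho pair again, with C8-C3 at 1.95 Å and C4-O5 at 1.89 Å at the transition state of the endo ortho path, and on average the two forming bonds stand at 54% of their change in bond order.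

How high are the barriers, then? For the energies, keep one convention in mind: unless something else is named, an energy here is an electronic energy at ωB97M-V/def2-TZVP on geometries from B3LYP-D3(BJ)/def2-SVP in the gas phase and a barrier is counted from the separated molecules. The four paths stand, in rising order of the barrier in electronic energy above the separated molecules at ωB97M-V/def2-TZVP//B3LYP-D3(BJ)/def2-SVP in the gas phase: the endo meta path, 18.9 kcal/mol, and the exo meta path, 19.4 kcal/mol, about the same; the endo ortho path, 22.2 kcal/mol, and the exo ortho path, 22.2 kcal/mol, about the same. What of the two meta paths? The barrier in electronic energy above the separated molecules at ωB97M-V/def2-TZVP//B3LYP-D3(BJ)/def2-SVP in the gas phase of the exo meta path and that of the endo meta path lie 0.5 kcal/mol apart, which counts as about the same. On the choice between these two, the endo meta path and the exo meta path lie too close to name a winner. And across the two pairings? With the name endo on both sides, the barrier in electronic energy above the separated molecules at ωB97M-V/def2-TZVP//B3LYP-D3(BJ)/def2-SVP in the gas phase of the endo ortho path lies 3.3 kcal/mol above that of the endo meta path. Setting the endo meta path beside the exo ortho path, the barrier in electronic energy above the separated molecules at ωB97M-V/def2-TZVP//B3LYP-D3(BJ)/def2-SVP in the gas phase of the endo meta path lies 3.3 kcal/mol below that of the exo ortho path.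

What sets the transition states apart? Ask how evenly the two new bonds come along on each path. In the calculation, in rising order of the synchronicity at the transition state: the endo meta path, 0.80, and the exo meta path, 0.80, about the same; the endo ortho path, 0.90, and the exo ortho path, 0.92, about the same. Within the endo meta path, which of the two new bonds has come further? There, at the transition state of the endo meta path, C4-C3 is further along than C8-O5. Where does the saddle point lie along each path? Here, the transition state is central in all four paths.

Now compare each product with the separated starting molecules: in rising order of the reaction energy in electronic energy between the separate, relaxed molecules of the two sides at ωB97M-V/def2-TZVP//B3LYP-D3(BJ)/def2-SVP in the gas phase: the endo meta path, -1.3 kcal/mol, and the exo meta path, -1.3 kcal/mol, about the same; the exo ortho path, 0.4 kcal/mol, and the endo ortho path, 1.1 kcal/mol, about the same. Does the reaction energy go along with the barrier here?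

Among the four paths, in every pair that differs in both, the lower barrier in electronic energy above the separated molecules at ωB97M-V/def2-TZVP//B3LYP-D3(BJ)/def2-SVP in the gas phase goes with the lower reaction energy between the separate, relaxed molecules of the two sides.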